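At the reactant end of the path stand the two partners, `[CH2-]/[N+](C)=C/C(C)=O` and `CC#CC=O`. The reaction as drawn is `CC(=O)/[CH:7]=[N+:9](\C)[CH2-:5].C[C:1]#[C:4]C=O>>CC(=O)[C@H:7]1[N:9](C)[CH2:5][C:1](C)=[C:4]1C=O`. As drawn, from left to right, this step is a 1,3-dipolar cycloaddition of an azomethine ylide to an alkyne.

In `[CH2-:5]/[N+:9](C)=[CH:7]/C(C)=O`, N9 is bonded to three carbons: to C7 by a double bond, to C5 by a single bond, and to the carbon of a methyl group. N9 carries a formal positive charge and C5, a methylene end, a formal negative charge. C7 carries one hydrogen and an acetyl group. In `C[C:1]#[C:4]C=O`, C1 and C4 are joined by a triple bond, with a methyl group on C1 and a formyl group on C4.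

Two bonds form, C7-C4 and C5-C1. The drawn product `CC(=O)[C@@H:7]1[C:4](C=O)=[C:1](C)[CH2:5][N:9]1C` contains a five-membered ring. Going round that ring, the atoms are C7, N9, C5, C1 and C4, and C4-C1 is drawn there as a double bond and C7-N9 as a single bond. The product is drawn with no formal charges. For the bonds in what comes, by bond order is meant the Wiberg bond order in the IAO basis, by charge the IAO charge.

Where along the path does the transition state lie? The transition state is reached at 15% of the stretch of the path in which the bonds change. To give that place a height, what follows is electronic energy at B3LYP-D3(BJ)/def2-SVP in the gas phase wherever nothing else is named, with each barrier counted from the complex of the two partners. For the atom pairs C5 and C1, then C7 and C4, the calculation finds that at 15% of the stretch of the path in which the bonds change the electronic energy at B3LYP-D3(BJ)/def2-SVP in the gas phase is 3.0 kcal/mol above the complex of the two partners, with C7-C4 at 2.74 Å (bond order 0.10), C5-C1 at 2.25 Å (0.28).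

How high is the barrier? It comes to a 3.0 kcal/mol barrier at B3LYP-D3(BJ)/def2-SVP in the gas phase, in electronic energy, above the complex of the two partners. Right beside it stands a 5.2 kcal/mol barrier at ωB97M-V/def2-TZVP//B3LYP-D3(BJ)/def2-SVP in the gas phase, in electronic energy, above the complex of the two partners.

How much of their change in bond order have the two forming bonds made at the transition state? The two forming bonds have made 17% of their change in bond order at the transition state, on average: by that measure (under 40% early, over 60% late) it is early; where it lies on the way, in per cent of the stretch, is another measure.

Do C5-C1 and C7-C4 change together or one after the other? Along the path C5-C1 changes before C7-C4.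

By which place on the path has each of the two made half of its change? C5-C1 has made half of its change by 27% of the stretch of the path in which the bonds change, and C7-C4 has made half of its change by 66% of that stretch.

The ring atoms C7 and C4, and C5 and C1, are worth one more look further along the path. For C7-C4 and C5-C1 once again, the calculation has that at 98% of the stretch of the path in which the bonds change the electronic energy at B3LYP-D3(BJ)/def2-SVP in the gas phase is 43.5 kcal/mol below the complex of the two partners, with C7-C4 at 1.58 Å (bond order 0.92), C5-C1 at 1.53 Å (0.98). At 98% of that stretch the path is not yet at its end: the energy there lies 22.4 kcal/mol above the minimum at the product end of the path. The step has a -65.9 kcal/mol reaction energy at B3LYP-D3(BJ)/def2-SVP in the gas phase, in electronic energy, between the minima at the two ends of the path.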